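What happens to this ring when it gives up dihydrogen, and how far can I carry the result over to a further step?

Let us take the drawing as it stands, beginning with the groups at the reacting atoms: `C[Si](C)(C)CN1[CH2:9][CH:3]=[CH:4][CH2:5]1>>C[Si](C)(C)Cn1[cH:9][cH:3][cH:4][cH:5]1.[H][H]`. As drawn, from left to right, this step is a loss of dihydrogen from a five-membered ring (a 1,4-elimination across the ring). The carbons that lose hydrogen are C9 and C5, the two ring carbons bonded directly to the ring nitrogen, and that nitrogen bears a trimethylsilylmethyl group: a methylene carbon joined to a silicon atom that holds three methyl groups. C9 and C5 each carry two hydrogens, and one of each pair takes part, H9 on C9 and H5 on C5. The reactant `C[Si](C)(C)CN1[CH2:9][CH:3]=[CH:4][CH2:5]1` is a single molecule, a five-membered ring of one nitrogen and four carbons with one carbon-carbon double bond, C3-C4. The product side holds two molecules: `C[Si](C)(C)Cn1[cH:9][cH:3][cH:4][cH:5]1`, a pyrrole ring, and `[H][H]`, dihydrogen. Two bonds break, H9-C9 and C5-H5, and one new bond forms, H9-H5, between those two hydrogens. Within the ring, C9-C3 rises to a double bond, C4-C5 rises to a double bond, and C3-C4 drops to a single bond.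

For both reaction energies the reactant side's energy is taken off the product side's: a difference between the separate, relaxed molecules of the two sides; the class is one in which one molecule becomes two; energies, geometries and harmonic frequencies alike come from B3LYP-D3(BJ)/def2-SVP, gas phase; free energies are for ideal gases at 298.15 K, each species at 1 atm. This step's reaction energy: 1.5 kcal/mol in electronic energy, -12.8 kcal/mol in free energy; the correction is -14.3 kcal/mol. The entropy term alone comes to -8.6 kcal/mol: two molecules move and turn freely where one did, and what was vibration is now free motion; the rest of the correction, -5.7 kcal/mol, is zero-point energy and thermal enthalpy. Whatever the class, over 8,144 computed steps in which one molecule becomes two, the largest with 24 non-hydrogen atoms, the correction has a median of -15.1 kcal/mol, and four in five lie between -17.1 kcal/mol and -13.3 kcal/mol; for a similar step of a class not counted here: take 15.1 kcal/mol off its electronic reaction energy; margin 2.0 kcal/mol. That margin comes from the steps counted, most of which lose a small molecule, and does not hold for every class: many steps that split a molecule take off about 18 kcal/mol. In this class by itself 210 steps are counted: a median correction of -14.7 kcal/mol, with four in five from -15.8 kcal/mol to -14.0 kcal/mol; the step told here stands inside that range. For a further step of the class: take 14.7 kcal/mol off its electronic reaction energy to obtain the one in free energy; margin 1.1 kcal/mol, as far as that range reaches from the median; such a margin covers the correction alone and says nothing of how accurate either reaction energy is. Here the rule by the count of molecules yields -13.6 kcal/mol and the calculation -12.8 kcal/mol: a gap of 0.8 kcal/mol, inside that rule's margin of 2.0 kcal/mol. Worked with the class's median, 1.5 kcal/mol less 14.7 kcal/mol comes to -13.2 kcal/mol, 0.4 kcal/mol from the computed -12.8 kcal/mol, inside the class's margin of 1.1 kcal/mol; of the two the class's rule lands nearer.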